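In `C[C:3](=[O:4])/[CH:8]=[CH:6]/Cl` the carbonyl carbon C3 carries a methyl group and the oxygen O4, and a chlorine sits on C6, at the end of the chain O4, C3, C8, C6. In `C[CH:2]=[CH2:7]` a methyl group sits on C2, while C7 is a methylene end. The step is drawn as `C[C:3](=[O:4])/[CH:8]=[CH:6]/Cl.C[CH:2]=[CH2:7]>>C[C:3]1=[CH:8][C@H:6](Cl)[C@H:2](C)[CH2:7][O:4]1`. As drawn, from left to right, this step is a hetero-Diels-Alder reaction of a heterodiene with an alkene.

Two bonds form: C6-C2 joins the chlorine-bearing carbon to the methyl-bearing carbon, and O4-C7 joins the oxygen to the methylene end. The drawn product therefore holds a six-membered ring of O4, C3, C8, C6, C2 and C7. Within that ring, C3-O4 drops to a single bond, C6-C8 drops to a single bond, and C8-C3 rises to a double bond. C2-C7 drops to a single bond as well.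

At the saddle point the reacting atoms form a ring of six atoms, and the shape is endo, with methyl as the reference group. This saddle point and the minima on both sides were optimised at B3LYP-D3(BJ)/def2-SVP, and each other level is a single point on those geometries. How high is the barrier at the level of the geometry? What does each of the two single points do to that number?

The setting, unless another is named: electronic energy, B3LYP-D3(BJ)/def2-SVP, the gas phase, with a barrier measured from the separated molecules. The first single point is B3LYP/6-31G(d): going from B3LYP-D3(BJ)/def2-SVP to B3LYP/6-31G(d)//B3LYP-D3(BJ)/def2-SVP, in electronic energy in the gas phase, raises the barrier, counted from the separated molecules, by 8.1 kcal/mol. The second single point is ωB97X-D/def2-TZVP: going from B3LYP-D3(BJ)/def2-SVP to ωB97X-D/def2-TZVP//B3LYP-D3(BJ)/def2-SVP, in electronic energy in the gas phase, raises the barrier, counted from the separated molecules, by 8.6 kcal/mol.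

The barriers themselves come in the same order. The calculation starts from a 19.4 kcal/mol barrier above the separated molecules, in electronic energy at B3LYP-D3(BJ)/def2-SVP in the gas phase. The first single point yields a 27.5 kcal/mol barrier above the separated molecules, in electronic energy at B3LYP/6-31G(d)//B3LYP-D3(BJ)/def2-SVP in the gas phase. The second single point returns a 28.0 kcal/mol barrier above the separated molecules, in electronic energy at ωB97X-D/def2-TZVP//B3LYP-D3(BJ)/def2-SVP in the gas phase.

What separates the two ends of the step, the reactants and the ring product? The optimisation's own level has a reaction energy of -33.6 kcal/mol between the separate, relaxed molecules of the two sides, in electronic energy at B3LYP-D3(BJ)/def2-SVP in the gas phase. The first single point yields a reaction energy of -26.1 kcal/mol between the separate, relaxed molecules of the two sides, in electronic energy at B3LYP/6-31G(d)//B3LYP-D3(BJ)/def2-SVP in the gas phase. The second single point returns a reaction energy of -31.1 kcal/mol between the separate, relaxed molecules of the two sides, in electronic energy at ωB97X-D/def2-TZVP//B3LYP-D3(BJ)/def2-SVP in the gas phase.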